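`C[C:1]#[N+:6][CH2-:2].C[C:8](Oc1ccccc1)=[CH2:7]`

Methyl groups sit on C1 and on C8 in `C[C:1]#[N+:6][CH2-:2].C[C:8](Oc1ccccc1)=[CH2:7]>>C[C:1]1=[N:6][CH2:2][C@:8](C)(Oc2ccccc2)[CH2:7]1`, and C8 also carries a phenoxy group. The step drawn here, read from left to right, is a 1,3-dipolar cycloaddition of a nitrile ylide to an alkene. In the ylide, C1 is joined by a triple bond to N6, which bears a formal positive charge, and N6 is joined to C2, a methylene carbon with a formal negative charge. In the alkene, C8 is joined by a double bond to C7, a methylene end with no substituent. Two bonds form, C1-C7 and C2-C8, and C7-C8 drops to a single bond. The new five-membered ring runs through C1, N6, C2, C8 and C7. In the product no formal charge remains, the triple bond at N6 has become a double bond to C1, and C8 is a quaternary stereocentre bearing the methyl group, the phenoxy group, C2 and C7. Both barriers are electronic energies in the gas phase, counted from the separated molecules, on geometries from B3LYP-D3(BJ)/def2-SVP. This step's barrier is 7.3 kcal/mol at B3LYP-D3(BJ)/def2-SVP and 11.0 kcal/mol at ωB97M-V/def2-TZVP: it moves by +3.7 kcal/mol. The 105 steps of its class computed alike show +2.7 kcal/mol in the median for that change, eight of ten between +2.2 kcal/mol and +3.2 kcal/mol: this step lies over the upper end of that span. For a next step computed alike expect the barrier at ωB97M-V/def2-TZVP within 0.5 kcal/mol of its barrier at B3LYP-D3(BJ)/def2-SVP plus the class's median: of the steps counted, eight of ten or more bear that out. Taken as it is, this step's barrier at B3LYP-D3(BJ)/def2-SVP misses the one at ωB97M-V/def2-TZVP by 3.7 kcal/mol; the sum with the median, 10.0 kcal/mol, is 1.0 kcal/mol off, outside the allowance. This step does not belong to the 105 steps counted.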